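`O=[S:1]1(=O)[CH2:8][CH:4]=[CH:10][CH:7]=[C:5](Cl)[CH2:6]1`

What happens to the bonds when this ring gives up sulfur dioxide, and what does the step come to in energy?

Look at the sulfur: S1 bears two oxygens, the two carbons bonded to it, C8 and C6, are both methylene groups, and a chlorine sits on C5, the neighbour of C6, in the drawing: `O=[S:1]1(=O)[CH2:8][CH:4]=[CH:10][CH:7]=[C:5](Cl)[CH2:6]1>>O=[S:1]=O.Cl[C:5](/[CH:7]=[CH:10]\[CH:4]=[CH2:8])=[CH2:6]`.

The step drawn here, read from left to right, is a cheletropic loss of sulfur dioxide from a 2,7-dihydrothiepine 1,1-dioxide to a hexa-1,3,5-triene whose middle double bond is cis along the chain.

The reactant, `O=[S:1]1(=O)[CH2:8][CH:4]=[CH:10][CH:7]=[C:5](Cl)[CH2:6]1`, is one seven-membered ring made of S1 and six carbons, with its double bonds at C4-C10 and C7-C5. The product side holds two separate molecules. One is sulfur dioxide, `O=[S:1]=O`, in which S1 is bonded to oxygen alone. The other is the open chain `[CH2:8]=[CH:4]/[CH:10]=[CH:7]\[C:5](=[CH2:6])Cl`, six carbons long, running from C6 through C5, C7, C10 and C4 to C8. Two bonds break, C8-S1 and C6-S1, and these are the two bonds that tie the sulfur to the carbon frame. C8 and C6 stand at the two ends of the chain, unbonded to each other. Along the chain, C8-C4 rises to a double bond, C10-C7 rises to a double bond, and C5-C6 rises to a double bond. C4-C10 drops to a single bond, and C7-C5 drops to a single bond. The new double bond at C5-C6 carries the chlorine on its inner carbon, C5, and has the methylene end C6 as its outer carbon.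

A single level serves throughout, B3LYP-D3(BJ)/def2-SVP in the gas phase, for geometries and harmonic frequencies too; the class is one in which one molecule becomes two; for both reaction energies the reactant side's energy is taken off the product side's: a difference between the separate, relaxed molecules of the two sides; each species counts as an ideal gas at 1 atm, 298.15 K. This step has an electronic reaction energy of 12.6 kcal/mol; in free energy it stands at -5.4 kcal/mol: a correction of -18.0 kcal/mol. By itself the entropy term is -15.2 kcal/mol: each of the two products has translation and rotation of its own, where the one reactant had a single share; the remaining -2.8 kcal/mol of the correction comes from zero-point energy and thermal enthalpy. Leaving the class aside and counting all 8,144 computed steps in which one molecule becomes two, none larger than 24 non-hydrogen atoms, the median correction is -15.1 kcal/mol, four in five from -17.1 kcal/mol to -13.3 kcal/mol; without a class to go by, the estimate is the electronic reaction energy less 15.1 kcal/mol, give or take 2.0 kcal/mol. The margin is too narrow for some kinds of splitting, though, which take off about 18 kcal/mol. Narrowed to this class (137 counted steps) the median correction is -18.0 kcal/mol and four in five fall between -18.7 kcal/mol and -17.6 kcal/mol; this step lies inside that range. For a further step of the class: take 18.0 kcal/mol off its electronic reaction energy to obtain the one in free energy; margin 0.7 kcal/mol, as far as that range reaches from the median; a margin here is on the correction alone, not on the reaction energy's own accuracy. On this step, by the count of molecules alone, 12.6 kcal/mol less 15.1 kcal/mol gives -2.5 kcal/mol, 2.9 kcal/mol from the computed -5.4 kcal/mol: outside the count's margin of 2.0 kcal/mol. The class's rule on this step: 12.6 kcal/mol less 18.0 kcal/mol gives -5.4 kcal/mol, which is the computed value to the tenth; of the two the class's rule lands nearer. This step's electronic reaction energy is better taken from ωB97M-V/def2-TZVP, which on the same geometries gives +21.6 kcal/mol. In free energy that makes +3.6 kcal/mol, which is uphill, not downhill.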